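`C[C:8](=[C:5]=N)[CH:4]=[O:6]>>[H]/N=[C:5]1/[CH:4]2[O:6][C:8]12C` As drawn, an open chain carrying a methyl group, an aldehyde group and a cumulated carbon-carbon-nitrogen unit closes to a bicycle in which a three-membered ether ring and a three-membered carbocycle share one edge, with the imine outside the rings. Two bonds form, C4-C5 and C8-O6. Which of the new bonds has come furthest at the transition state, the one from the aldehyde carbon to the central carbon of the cumulated unit, or the one from the aldehyde oxygen to the methyl-bearing carbon?

The open chain is `C[C:8](=[C:5]=N)[CH:4]=[O:6]` and the bicycle is `[H]/N=[C:5]1/[CH:4]2[O:6][C:8]12C`.

In the order reactant end of the path, transition state, product end, the bonds that change have these Wiberg orders (IAO basis, at B3LYP-D3(BJ)/def2-SVP): C4-C5 0.03, 0.77, 1.01; C8-O6 0.09, 0.49, 0.92; C8-C5 1.63, 1.25, 0.98; C4-O6 1.83, 1.25, 0.93. C4 is the aldehyde carbon and C5 the carbon that bears the nitrogen, while C8 holds the methyl group and O6 is the carbonyl oxygen; in the calculation, at the transition state C4-C5, which forms, has gone through 76% of its change in bond order, the most among the bonds that form or break, and C8-O6, which forms, through 48%, the least.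

The IAO charges on the labelled atoms, at B3LYP-D3(BJ)/def2-SVP, in e, again at the reactant end of the path, the transition state and the product end: C5 0.24, 0.14, 0.16; C8 -0.16, 0.08, 0.18; O6 -0.40, -0.41, -0.38; C4 0.24, 0.16, 0.03. C8 stands between the methyl group, the aldehyde carbon and the cumulated carbon in the chain, and it is joined to the oxygen in the bicycle; among the labelled atoms C8 has become more positive by 0.24 e on the way to the transition state, more than any other. By the transition state the larger part of the shift in charge on the labelled atoms has taken place. Reactant end of the path, transition state, product end: in that order, the sum of the Wiberg orders of the changing bonds that end at one atom: C8 (C8-O6 and C8-C5): 1.72, 1.74, 1.90, the transition state's neither the lowest nor the highest of the three by as much as 0.10.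

For the closure of the four reacting atoms C4, C5, C8 and O6 into a ring at the saddle point, the computed path has a barrier in electronic energy above the minimum at the reactant end of the path at ωB97M-V/def2-TZVP//B3LYP-D3(BJ)/def2-SVP in the gas phase that comes to 86.2 kcal/mol.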